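The molecule has a benzene ring fused to a lactam ring, forming an oxindole, and an exocyclic alkene leads from that lactam ring to a pyrrole carrying two methyl groups and an amide side chain. The benzene ring is joined by a single bond to a pyridine ring, which is itself fused to an oxazine ring: `[cH:5]1nc2c(NCCO2)[c:3]([CH3:8])[c:10]1-[c:2]1[cH:1]c2c(NC(=O)/C2=C\c2[nH]c(C)c(c2C)C(=O)NCCN(CC)CC)c[c:4]1[F:6]`. The moving part is C2-C10, the single bond between the benzene and pyridine rings. No bond forms or breaks: this is the passage of two linked aromatic rings through one plane. Around C2-C10, C1 bears a hydrogen, C4 bears a fluorine, C5 bears a hydrogen and C3 bears a methyl group. Both geometries and energies stem from OrbMol v2 (a neural network potential).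

The forecaster judged that this path ran through the better of the two flat forms, because the two largest groups sat on opposite edges, with the fluorine facing H5 and the methyl facing H1. The main cost was taken to be the meeting of the methyl with H1, much as in a biaryl with a single ortho methyl group. The fluorine contact with H5 was thought to add only a little, as H5 stood beside the pyridine nitrogen and was somewhat acidic, which offered some weak electrostatic attraction. The forecaster added a further charge, as the methyl was pressed from behind by the neighbouring ring carbon bearing the amine of the oxazine ring and H1 lay in the bay beside the exocyclic alkene, leaving neither free to bend away. Opening of the bond angles was expected to relieve most of the strain and conjugation near the plane to return a little energy, though the flat point in the gas phase still looked clearly high. At the start, the methyl and fluorine together were thought to hold the rings well twisted, and the distant amide side chain and pyrrole were treated as passive spectators.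

How do the two rings meet in the passage? At the top C4 faces C5 and C1 faces C3. How far do the rings turn? The angle between the two ring planes is about 65° at the outset, 6° at the top and about 65° at the finish. For the twist at the start the guess was 58°, about 7° too narrow. The torsion angle C4-C2-C10-C3 is 172° at the top. C2-C10 runs from 1.49 Å at the outset to 1.51 Å at the top and to 1.49 Å at the finish. At the outset the angle C4-C2-C10 is 121°, at the top 124°, at the finish 121°. Where C4 passes C5, the nearest approach is F6···H5 at 1.95 Å. The potential was built to copy ωB97M-V in def2-TZVPD. Where C1 passes C3, the nearest approach is H1···H8 at 1.84 Å. What does the passage cost? The zero is the starting minimum, in gas-phase electronic energy. The path crosses a saddle point 13.5 kcal/mol above the start. One initial conformer underlies the barrier. For the barrier the forecast stood at 9.0 kcal/mol, 4.5 kcal/mol too low. The end minus the start comes to 0.1 kcal/mol, and the two count as level. The passage with C4 facing C3 was not computed.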